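`COC[N:5]=[N+:8]=[N-:1].Fc1cc(F)cc([C:9]#[CH:2])c1`

Five atoms make up the ring in which the bonds change at the saddle point: N5, N8 and N1 of the azide and C9 and C2 of the alkyne, as drawn in `COC[N:5]=[N+:8]=[N-:1].Fc1cc(F)cc([C:9]#[CH:2])c1>>COC[n:5]1[n:8][n:1][c:9](-c2cc(F)cc(F)c2)[cH:2]1`. The step drawn here, read from left to right, is a 1,3-dipolar cycloaddition of an azide to an alkyne.

Which bonds are new? In the azide, N8 stands between N5 and N1, with a positive formal charge on N8 and a negative one on N1. N5 carries the methoxymethyl group. In the alkyne, C9 carries a phenyl ring with fluorine at both meta positions, and C2 carries a hydrogen. Two bonds form: N5-C2 closes onto the carbon with the hydrogen, and N1-C9 closes onto the carbon with the aryl ring. In the product the hydrogen stays on C2 and the aryl ring stays on C9.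

Where do the structures come from? The saddle point and the minima on both sides were optimised at B3LYP-D3(BJ)/def2-SVP, and every other level named below is a single point on those geometries. Two questions stay open. What does each of the other levels do to the barrier? And how high is the barrier at each of them? The level is B3LYP-D3(BJ)/def2-SVP in the gas phase, the energies are given in electronic energy and a barrier is counted from the separated molecules, unless something else is named.

What does another functional on the same basis set do? One level keeps the basis set of the optimisation and changes only the functional. Going from B3LYP-D3(BJ)/def2-SVP to PBE0-D3(BJ)/def2-SVP//B3LYP-D3(BJ)/def2-SVP, in electronic energy in the gas phase, moves the barrier, counted from the separated molecules, by 0.4 kcal/mol: the two values count as about the same.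

And where functional and basis set both differ? Two levels are of this kind. Going from B3LYP-D3(BJ)/def2-SVP to M06-2X/6-31G(d)//B3LYP-D3(BJ)/def2-SVP, in electronic energy in the gas phase, raises the barrier, counted from the separated molecules, by 3.6 kcal/mol. The remaining level also differs in both respects. Going from B3LYP-D3(BJ)/def2-SVP to ωB97X-D/6-311+G(d,p)//B3LYP-D3(BJ)/def2-SVP, in electronic energy in the gas phase, raises the barrier, counted from the separated molecules, by 5.3 kcal/mol.

How high, then, are the barriers themselves? The calculation starts from a 14.1 kcal/mol barrier in electronic energy above the separated molecules at B3LYP-D3(BJ)/def2-SVP in the gas phase. Next in the same order stands a 13.7 kcal/mol barrier in electronic energy above the separated molecules at PBE0-D3(BJ)/def2-SVP//B3LYP-D3(BJ)/def2-SVP in the gas phase. Then comes a 17.7 kcal/mol barrier in electronic energy above the separated molecules at M06-2X/6-31G(d)//B3LYP-D3(BJ)/def2-SVP in the gas phase. The last of the four is a 19.4 kcal/mol barrier in electronic energy above the separated molecules at ωB97X-D/6-311+G(d,p)//B3LYP-D3(BJ)/def2-SVP in the gas phase.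

What separates the two sides of the drawn reaction, once N5-C2 and N1-C9 stand? Between azide and alkyne on the one side and the product on the other lies a reaction energy that comes to -76.2 kcal/mol in electronic energy between the separate, relaxed molecules of the two sides at B3LYP-D3(BJ)/def2-SVP in the gas phase. Next stands a reaction energy that comes to -85.7 kcal/mol in electronic energy between the separate, relaxed molecules of the two sides at PBE0-D3(BJ)/def2-SVP//B3LYP-D3(BJ)/def2-SVP in the gas phase. Then comes a reaction energy that comes to -81.0 kcal/mol in electronic energy between the separate, relaxed molecules of the two sides at M06-2X/6-31G(d)//B3LYP-D3(BJ)/def2-SVP in the gas phase. The series closes with a reaction energy that comes to -76.9 kcal/mol in electronic energy between the separate, relaxed molecules of the two sides at ωB97X-D/6-311+G(d,p)//B3LYP-D3(BJ)/def2-SVP in the gas phase.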